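The forecaster's first thought on seeing the structures: where would this ring give way? I write the step down as drawn: `O=[c:2]1[o:5][n:1][c:3](-[c:7]2ccc(F)cc2)[o:8]1>>O=[C:2]=[O:5].Fc1cc[c:7]([N:1]=[C:3]=[O:8])cc1`. As drawn, from left to right, this step is a loss of carbon dioxide from a dioxazolone to an isocyanate (the Lossen type).

I read the structure before anything else. The ring of the reactant has five atoms. Going round it I meet C2, O5, N1, C3 and O8. C2 carries the carbonyl oxygen. C3 carries the fluorinated aryl ring through C7. Three bonds break: C7-C3, N1-O5 and C2-O8. One forms: C7-N1. C3-O8 rises to a double bond. O5-C2 rises to a double bond as well. So the aryl carbon C7 must leave C3 and land on N1. C2 departs with O5 and its carbonyl oxygen as carbon dioxide.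

Now the forecaster's reasoning, step by step. The forecaster reasoned that the weak N1-O5 bond would be the trigger. The forecaster expected the aryl ring to shift from C3 to N1 in response. The forecaster pictured that ring bridging C3 and N1 at the transition state. The forecaster argued that this bridge would ease the barrier. The transition state would still have to break N1-O5 and loosen C2-O8 before C7-N1 was well formed. The forecaster guessed a free-energy barrier from that balance. The forecaster expected C2-O8 to be clearly stretched but unbroken at the transition state. Carbon dioxide should leave with a delay behind the nitrogen-oxygen scission. The forecaster expected C7-N1 to be still long, with the aryl group caught in mid-migration. With bond breaking advanced and bond forming incomplete, the transition state should be central.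

I turn to the calculation now, energies first. Barriers are counted from the reactant at its lowest located minimum; unless something else is named they are given in free energy (harmonic, 1 M), in the gas phase, at ωB97M-V/def2-TZVP//B3LYP-D3(BJ)/def2-SVP. The balance between the two sides comes to a reaction energy of -49.5 kcal/mol in free energy (harmonic, 1 M) between the separate, relaxed molecules of the two sides at ωB97M-V/def2-TZVP//B3LYP-D3(BJ)/def2-SVP in the gas phase. Next, the climb to the saddle point. The calculation gives a 40.3 kcal/mol barrier in free energy (harmonic, 1 M) above the reactant at its lowest located minimum at ωB97M-V/def2-TZVP//B3LYP-D3(BJ)/def2-SVP in the gas phase. The blind forecast of 33.0 kcal/mol for the barrier in free energy (harmonic, 1 M) above the reactant at its lowest located minimum at ωB97M-V/def2-TZVP//B3LYP-D3(BJ)/def2-SVP in the gas phase came out 7.3 kcal/mol too low.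

I go to the saddle point itself. It has a single imaginary frequency of 426i cm-1. The path has a single stage.

I take the new bond next. The path ends with C7-N1 measuring 1.39 Å at the product end of the path. The transition state has C7-N1 measuring 2.14 Å at the transition state. The forecast of 2.10 Å for C7-N1 came out 0.04 Å too short, which counts as a hit.

On to the ring bond at O8. The path starts with C2-O8 measuring 1.38 Å at the reactant end of the path. The transition state has C2-O8 measuring 2.10 Å at the transition state. The forecast of 1.90 Å for C2-O8 came out 0.20 Å too short.

Two breaking bonds remain. The reactant end has N1-O5 measuring 1.41 Å at the reactant end of the path and C7-C3 measuring 1.46 Å. The transition state has N1-O5 measuring 1.93 Å at the transition state and C7-C3 measuring 1.52 Å.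

Lengths are done, so I move to the electrons. The bond orders are of Wiberg's kind, in the IAO basis and the charges are IAO charges, at B3LYP-D3(BJ)/def2-SVP. The ring oxygens come up here. I note -0.30 e on O8 at the reactant end of the path and -0.46 e on O8 at the transition state. Beside these stand -0.21 e on O5 at the reactant end of the path and -0.31 e on O5 at the transition state.

Now the bonds one by one. Around C7 I find a bond order of 0.18 for C7-N1 and a bond order of 0.85 for C7-C3. In the ring I find a bond order of 0.35 for N1-O5 and a bond order of 0.22 for C2-O8. For the new double bonds I find a bond order of 1.49 for C3-O8 and a bond order of 1.66 for O5-C2.

I put these on a common scale. At C7, C7-N1 stands at 16% of its change in bond order, and C7-C3 stands at 20% of its change in bond order. In the ring, N1-O5 stands at 65% of its change in bond order, and C2-O8 stands at 78% of its change in bond order. The forecaster's guess that carbon dioxide loss would lag behind the nitrogen-oxygen scission does not hold: C2-O8 is further broken than N1-O5 at the transition state. The four forming and breaking bonds have made 45% of their change in bond order on average, with a synchronicity of 0.60 at the transition state. The blind forecast that the transition state would be central holds: this is a central transition state.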